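`COC[Si:8](C)(C)[N:1](C)[C:3](C)=[O:6]>>COC[Si:8](C)(C)[O:6]/[C:3](C)=[N:1]/C`

`C[C:3](=[O:6])[N:1](C)[Si:8](C)(C)c1ccoc1>>C/[C:3]([O:6][Si:8](C)(C)c1ccoc1)=[N:1]\C`

As drawn, from left to right, either reaction is a 1,3-shift of a silyl group from nitrogen to oxygen.

Swap one group on silicon and the methoxymethyl member becomes the 3-furyl member; nothing else differs between the two structures. In the methoxymethyl member, Si8 carries a methoxymethyl group, bonded through its methylene carbon, with the ether oxygen attached to that methylene. In the 3-furyl member, Si8 carries a furan ring, a five-membered ring with one oxygen, bonded through a ring carbon that is not next to the ring oxygen. In both members the changed group sits directly on Si8, the atom at which a bond forms and a bond breaks. Two methyl groups complete the silicon in each case. Each reactant is an acetamide: N1 carries a methyl group and the silyl group, and C3 carries a methyl group and a double bond to O6. In both reactions the Si8-O6 bond forms and the Si8-N1 bond breaks. N1-C3 rises to a double bond, and C3-O6 drops to a single bond. Each product is an isomer of its reactant, a silyl imidate: O6 now bears the silyl group, with the changed group still on Si8, and N1 keeps its methyl group.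

The geometries come from B3LYP-D3(BJ)/def2-SVP for both levels; gaps of 1.0 kcal/mol or less are left uncalled; either member's barrier starts from the reactant at its lowest located minimum; the numbers compared are electronic energies in the gas phase.

The methoxymethyl member's barrier stands at 19.2 kcal/mol and the 3-furyl member's at 17.7 kcal/mol at B3LYP/def2-SVP, a gap of 1.5 kcal/mol with the 3-furyl member as the lower.

For the methoxymethyl member the barrier at B3LYP-D3(BJ)/def2-SVP is 18.4 kcal/mol, for the 3-furyl member it is 18.3 kcal/mol, a gap of 0.1 kcal/mol: too close to call.

Set against B3LYP/def2-SVP, B3LYP-D3(BJ)/def2-SVP moves the methoxymethyl member's barrier by -0.8 kcal/mol and the 3-furyl member's by +0.6 kcal/mol; with its sign, as the 3-furyl member's barrier less the methoxymethyl member's, the gap reads -1.5 kcal/mol and then -0.1 kcal/mol: a move of 1.4 kcal/mol.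

Taking the counted pairs of the class together, 244 pairs of 171 reactions, the median size of a barrier's move is 1.0 kcal/mol, that of a gap's move 0.2 kcal/mol; 0.5 kcal/mol or less holds for eight of ten gaps; among the 166 pairs with a called gap at B3LYP/def2-SVP the order is the same at B3LYP-D3(BJ)/def2-SVP for 157, the other way round for none and too close to call for 9; the count holds this pair too.

Should a further pair of this class come up, carry the gap over from B3LYP/def2-SVP to B3LYP-D3(BJ)/def2-SVP unchanged and allow 0.5 kcal/mol, which covers eight cases of ten; the barriers themselves move at least twice as far: 1.0 kcal/mol in the median against 0.2 kcal/mol; none of these numbers says how accurate either level is.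

With 1.4 kcal/mol, the move of this pair's gap lies beyond the 0.5 kcal/mol that eight of ten keep; the pair's order, called at B3LYP/def2-SVP, comes too close to call at B3LYP-D3(BJ)/def2-SVP.

How often such an estimate holds was counted on some computed cases of the class; for further cases it may hold less often.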